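In `O=[C:1]=[CH:8]C(F)(F)F.C[C:6]1=[CH:2]C1>>C[C@:6]12C[C@H:2]1[C@@H:8](C(F)(F)F)[C:1]2=O`, C8-C2 and C1-C6 are the bonds to be made, and C8-C1 and C6-C2 each drop to a single bond; no bond breaks as drawn. As drawn, from left to right, this step is a [2+2] cycloaddition of a ketene with an alkene to a cyclobutanone.

The ketene `O=[C:1]=[CH:8]C(F)(F)F` is a chain of three atoms joined by two double bonds, oxygen to C1 and C1 to C8. C1 carries no hydrogen, and its two neighbours are the oxygen and C8. C8 bears one hydrogen and the trifluoromethyl group, whose three fluorines stand on a carbon outside the reacting atoms. The alkene `C[C:6]1=[CH:2]C1` is a three-membered carbon ring with its double bond, C6-C2, inside the ring. C6 bears a methyl group, C2 bears one hydrogen, and the remaining ring atom is a methylene carbon bonded to both. The two ends of the alkene thus differ as drawn, and the reaction pairs them in one definite way: C2, the end with the hydrogen, is joined to C8, and C6, the end with the methyl group, is joined to C1. The carbon-oxygen double bond at C1 is among none of the bonds that change, and it stands in the product as a ketone carbonyl.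

The product `C[C@:6]12C[C@H:2]1[C@@H:8](C(F)(F)F)[C:1]2=O` holds a new four-membered ring of C1, C8, C2 and C6, fused along C6-C2 to the three-membered ring of the alkene. C6 now bears the methyl group, the methylene carbon, C2 and C1, with no hydrogen, and each of C6, C2 and C8 is drawn with a defined configuration.

B3LYP-D3(BJ)/def2-SVP, gas phase, for energies, geometries and harmonic frequencies alike; in this class two molecules meet at the saddle point, and both barriers count from the separated molecules. Added here is the change in zero-point energy, the energy that a molecule's vibrations keep even at absolute zero. 14.9 kcal/mol in electronic energy, 16.3 kcal/mol with zero-point energy: a correction of +1.4 kcal/mol. Four in five of 86 counted reactions of the class show a correction from +0.9 kcal/mol to +1.9 kcal/mol, median +1.4 kcal/mol. What to try on a further reaction of the class: add 1.4 kcal/mol, allow a margin of 0.5 kcal/mol; at least four cases in five stayed inside that. For this reaction the sum is 16.3 kcal/mol, the computed barrier 16.3 kcal/mol: a gap of 0.0 kcal/mol, inside the margin.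

How often such an estimate holds was counted on some computed cases of the class; for further cases it may hold less often.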